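Start with the groups on the reacting atoms in `Fc1cccc([N:4]=[N+:3]=[N-:6])c1.O=C[CH:8]=[CH2:5]>>O=C[C@H:8]1[N:6]=[N:3][N:4](c2cccc(F)c2)[CH2:5]1`. In the nitrogen chain, N4 carries a phenyl ring with a fluorine atom meta to the nitrogen, N3 is the middle nitrogen with the formal positive charge, and N6 is the end nitrogen with the formal negative charge and no substituent. In the other molecule, C8 carries the aldehyde group and C5 is the bare methylene end of the double bond. What has to change? Two bonds form: N4-C5 and N6-C8. C5-C8 drops to a single bond. N4-N3 drops to a single bond. The product `O=C[C@@H]1CN(c2cccc(F)c2)N=N1` holds a ring of five atoms.

As drawn, from left to right, this step is a 1,3-dipolar cycloaddition of an azide to an alkene.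

Now, how high is the barrier of this step? Which number do you quote, when one saddle point can carry several? And where do you put the zero?

Unless something else is named, barriers are counted from the separated molecules and given in electronic energy, in the gas phase, at ωB97M-V/def2-TZVP//B3LYP-D3(BJ)/def2-SVP. On that footing the saddle point has a barrier of 17.0 kcal/mol in electronic energy above the separated molecules at ωB97M-V/def2-TZVP//B3LYP-D3(BJ)/def2-SVP in the gas phase.

What comes next, once you include zero-point energy? The same saddle point has a barrier of 18.3 kcal/mol in electronic energy with zero-point energy above the separated molecules at ωB97M-V/def2-TZVP//B3LYP-D3(BJ)/def2-SVP in the gas phase.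

The enthalpy of activation is the heat taken up at constant pressure in going from the starting molecules to the saddle point, thermal motion included. For this step you find a barrier of 17.7 kcal/mol in enthalpy above the separated molecules at ωB97M-V/def2-TZVP//B3LYP-D3(BJ)/def2-SVP in the gas phase.

And free energy? Here the calculation places a barrier of 30.4 kcal/mol in free energy (harmonic, 1 atm) above the separated molecules at ωB97M-V/def2-TZVP//B3LYP-D3(BJ)/def2-SVP in the gas phase. Treat the low modes differently, and you read a barrier of 31.4 kcal/mol in free energy (low modes after Grimme, 1 atm) above the separated molecules at ωB97M-V/def2-TZVP//B3LYP-D3(BJ)/def2-SVP in the gas phase. Now switch the standard state, and you arrive at a barrier of 29.5 kcal/mol in free energy (low modes after Grimme, 1 M) above the separated molecules at ωB97M-V/def2-TZVP//B3LYP-D3(BJ)/def2-SVP in the gas phase.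

From where do you count? Every figure so far starts from the separated molecules. Now start from the complex that the two partners form: the saddle point then has a barrier of 19.8 kcal/mol in electronic energy above the complex of the two partners at ωB97M-V/def2-TZVP//B3LYP-D3(BJ)/def2-SVP in the gas phase. In free energy, the same zero gives a barrier of 21.6 kcal/mol in free energy (low modes after Grimme, 1 M) above the complex of the two partners at ωB97M-V/def2-TZVP//B3LYP-D3(BJ)/def2-SVP in the gas phase.

How far apart do the two zeros lie? Counted from the complex of the two partners the barrier in electronic energy at B3LYP-D3(BJ)/def2-SVP in the gas phase is 5.4 kcal/mol higher than counted from the separated molecules. Keep basis-set superposition in mind: with a double-zeta basis, partners that sit close use each other's basis functions, so the complex and the saddle point both come out a few kcal/mol too low relative to the separated molecules.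

Where does the step lead? The step has a reaction energy that comes to -20.2 kcal/mol in electronic energy between the minima at the two ends of the path at B3LYP-D3(BJ)/def2-SVP in the gas phase. The step also has a reaction energy that comes to -25.4 kcal/mol in electronic energy between the minima at the two ends of the path at ωB97M-V/def2-TZVP//B3LYP-D3(BJ)/def2-SVP in the gas phase.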